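The forecaster in this case saw the drawn structures, the bonds that change, the level and the medium, and it saw no number of the calculation. The reaction as drawn is `n1cnc(N)c2c1n(cn2)[C@H]1[C@@H]([C@@H:2]([C@@H:6](/C=N/O)O1)[O:4][C:7](C)=[O:3])O>>[O:4]=[C:7](C)[OH:3].c12ncn([C@@H]3O[C:6](=[CH:2][C@H]3O)/C=N/O)c2ncnc1N`. Read left to right, the step is a loss of acetic acid from an acetate. The central ring of the reactant has five atoms, one of them oxygen. C2 and C6 are neighbours in that ring. C2 carries the acetate through O4, and C6 carries H6 and the carbon of the oxime group. As drawn, O3-H6 forms, while O4-C2 and C6-H6 break. C7-O3 becomes single, C7-O4 becomes a double bond, and C2-C6 rises to a double bond.

The forecaster reasoned from the barriers of simple secondary acetates in the gas phase. It reasoned that the ring oxygen and the neighbouring hydroxyl-bearing carbon would withdraw electrons and support positive charge at C2 poorly. That should raise the barrier slightly. The forecaster thought that the oxime group and the ring oxygen would make H6 more acidic, and that the forming enol ether would gain some stabilisation from conjugation with the oxime. Ring pre-organisation should help a little. The forecaster concluded that these effects would roughly cancel. It pictured H6 roughly between carbon and oxygen at the saddle point. It expected the bond to O3 to be slightly shorter than the stretched bond to C6, because H6 should be activated and the acetate-like oxygen should be a strong base once charge built up.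

For the energies, gas-phase electronic energy is meant, counted from the path's first minimum. A neural network potential named OrbMol v2 yielded both energies and geometries. The potential was built to copy ωB97M-V in def2-TZVPD. Each electronic energy carries a correction from a small network taught on similar steps at the potential's target DFT level. For this step the calculation arrives at a barrier of 52.6 kcal/mol. The blind guess of 46.0 kcal/mol for the barrier was 6.6 kcal/mol too low. Beside that barrier stands a reaction energy of 0.5 kcal/mol from start to end of the path, where the products stay together as one complex. The barrier is that of one starting conformer.

Geometry comes next, beginning with the bond that joins the acetate to the ring. The optimised structures have an O4-C2 length of 1.44 Å at the path's start and an O4-C2 distance of 1.99 Å in the transition structure. Wiberg bond orders come from GFN2-xTB. The two bonds at C7 stand at a C7-O3 bond order of 1.44 at the saddle and a C7-O4 bond order of 1.44. The ring atoms share a C2-C6 bond order of 1.30, and the acetate link keeps an O4-C2 bond order of 0.33. The hydrogen in transfer has a C6-H6 bond order of 0.41 and an O3-H6 bond order of 0.39.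

The lengths around H6 remain. The carbon-hydrogen bond at C6 has a C6-H6 length of 1.09 Å at the reactant end and a C6-H6 distance of 1.32 Å in the transition state. The forecast of 1.33 Å for C6-H6 lay 0.01 Å too long. The new bond at O3 has O3-H6 at 0.99 Å at the path's end and an O3-H6 distance of 1.30 Å at the saddle point. The guess of 1.28 Å for O3-H6 proved 0.02 Å too short. Zero-point energy is not part of the electronic energies, and a hydrogen moves in this step. Not drawn is a hydrogen bond at the end, from the former H6 to an imine nitrogen. The drawing leaves out a hydrogen bond from a hydroxyl hydrogen to O4, present at all three points.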